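`O=C1CC[N+:3](=[CH2:5])[N-:4]1.CO[C:9](C)=[CH2:2]>>CO[C@@:9]1(C)[CH2:5][N:3]2CCC(=O)[N:4]2[CH2:2]1`

`O=C1CC[N+:3](=[CH2:5])[N-:4]1.C[C:9](CO)=[CH2:2]>>C[C@@:9]1(CO)[CH2:5][N:3]2CCC(=O)[N:4]2[CH2:2]1`

Read from left to right, both reactions drawn here are of one class: each is a 1,3-dipolar cycloaddition of an azomethine imine to an alkene.

What stays the same in both reactions, the methoxy member and the hydroxymethyl member, is the azomethine imine on the left of the arrow. It is a five-membered ring made of two adjacent nitrogens, two methylene carbons and a carbonyl carbon. N3 carries the positive charge and a double bond to the outer methylene carbon C5. N4 carries the negative charge and is bonded to the carbonyl carbon. The partner in each case is an alkene with a bare methylene end, C2, double-bonded to C9, and C9 carries a methyl group and one other group. In both members two bonds form: C5-C9 and N4-C2. C5-N3 drops to a single bond, C9-C2 drops to a single bond, and no bond breaks as drawn. The one group that changes sits on C9, an atom that gains a bond. The methoxy member has a methoxy group there, with its oxygen directly on C9. The hydroxymethyl member has a hydroxymethyl group there, with a carbon on C9 and the oxygen on that carbon. Each product has two five-membered rings sharing a nitrogen-nitrogen bond, and the carbonyl is kept. Neither nitrogen carries a formal charge in the products.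

No lower barrier is named where the two lie within 1.0 kcal/mol; for either member a barrier is the height above the separated molecules; each structure is the one optimised at B3LYP-D3(BJ)/def2-SVP, whatever the level of its energy; every barrier below is an electronic energy in the gas phase. At B3LYP-D3(BJ)/def2-SVP the barrier is 13.4 kcal/mol for the methoxy member and 6.3 kcal/mol for the hydroxymethyl member, a gap of 7.1 kcal/mol with the hydroxymethyl member as the lower. At ωB97M-V/def2-TZVP one finds a barrier of 18.3 kcal/mol for the methoxy member and of 12.5 kcal/mol for the hydroxymethyl member; the hydroxymethyl member's is the lower by 5.8 kcal/mol. The change from B3LYP-D3(BJ)/def2-SVP to ωB97M-V/def2-TZVP moves the methoxy member's barrier by +4.9 kcal/mol and the hydroxymethyl member's by +6.2 kcal/mol; with its sign, as the hydroxymethyl member's barrier less the methoxy member's, the gap reads -7.1 kcal/mol and then -5.8 kcal/mol: a move of 1.3 kcal/mol. For the 105 pairs counted in this class, which 134 reactions make up, by size, the median move is 5.4 kcal/mol for a barrier and 0.4 kcal/mol for a gap, and eight gaps of ten move by 0.9 kcal/mol or less; of the 79 pairs with a called gap at B3LYP-D3(BJ)/def2-SVP the order is the same at ωB97M-V/def2-TZVP for 70, the other way round for 1 and too close to call for 8; this pair is among those counted. As for a further pair of this class, the gap at B3LYP-D3(BJ)/def2-SVP carries over to ωB97M-V/def2-TZVP as it is, within 0.9 kcal/mol in eight cases of ten; the barriers themselves move at least twice as far: 5.4 kcal/mol in the median against 0.4 kcal/mol; these numbers are on the change of level alone, not on how true either level is. This pair's own move of the gap, 1.3 kcal/mol, lies beyond the 0.9 kcal/mol that covers eight cases of ten; the order of the two holds, with the hydroxymethyl member the lower at B3LYP-D3(BJ)/def2-SVP as at ωB97M-V/def2-TZVP.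

How often such an estimate holds was counted on some computed cases of the class; for further cases it may hold less often.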